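`CN1[CH2:1][CH:6]=[C:9](c2ccc(Cl)cc2)[CH2:7]1>>Cn1[cH:1][cH:6][c:9](-c2ccc(Cl)cc2)[cH:7]1.[H][H]`

`CN1[CH2:1][CH:6]=[CH:9][CH2:7]1>>Cn1[cH:1][cH:6][cH:9][cH:7]1.[H][H]`

Taken from left to right as drawn, each of the two reactions is a loss of dihydrogen from a five-membered ring (a 1,4-elimination across the ring).

A single change separates the two structures: C9 carries a 4-chlorophenyl group in the 4-chlorophenyl member and a hydrogen atom in the hydrogen member. In each member the left-hand side is one molecule, a five-membered ring of one nitrogen and four carbon atoms with a methyl group on the nitrogen. The two ring carbons bonded to that nitrogen are C1, which carries H1, and C7, which carries H7, and a double bond joins C6 to C9. The right-hand side of each member holds two molecules: a pyrrole ring and dihydrogen. The bond changes are the same in both members. H1-H7 forms, as a new bond between two hydrogen atoms that stand on different carbons on the left. H1-C1 breaks, and C7-H7 breaks. In the ring, C1-C6 rises to a double bond, C9-C7 rises to a double bond, and C6-C9 drops to a single bond. On each side the group is bonded to C9, an atom of both C6-C9 and C9-C7. C9 is a direct neighbour of C7, one of the two carbons that give up a hydrogen atom, and C6 stands between C9 and the other such carbon, C1.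

The structures of reactants and products were optimised once, in the gas phase, and both media use them; the four reaction energies are electronic energies, computed at B3LYP-D3(BJ)/def2-SVP; two reaction energies within 1.0 kcal/mol of each other are too close to call; otherwise the more negative one is named as the lower; both reaction energies are defined alike: the difference between the separate, relaxed molecules of the two sides, with the left-hand side subtracted. The 4-chlorophenyl member has a reaction energy of 4.6 kcal/mol in the gas phase, the hydrogen member one of 3.6 kcal/mol, 1.0 kcal/mol from each other: no lower member is named. In a conductor-like polarizable continuum model of toluene, 3.4 kcal/mol is computed as the reaction energy of the 4-chlorophenyl member, 2.3 kcal/mol as that of the hydrogen member; the difference comes to 1.1 kcal/mol, and the lower value belongs to the hydrogen member. The difference, the hydrogen member's reaction energy less the 4-chlorophenyl member's, is what a formal exchange would cost or give: the hydrogen member's reaction forwards together with the 4-chlorophenyl member's backwards. The 4-chlorophenyl member's reaction energy shifts by -1.2 kcal/mol between the gas phase and the conductor-like model of toluene; the hydrogen member's shifts by -1.3 kcal/mol: the difference goes from -1.0 kcal/mol to -1.1 kcal/mol, a change of 0.1 kcal/mol. For this class the count runs over 247 pairs, which draw on 215 reactions: this change of medium shifts a reaction energy by 0.6 kcal/mol and the difference within a pair by 0.1 kcal/mol, median sizes; in eight pairs out of ten the difference changes by at most 0.2 kcal/mol; 97 pairs can be ranked in the gas phase, and in the conductor-like model of toluene the ranking is unchanged in 94, reversed in none and lost, as too close, in 3; this pair was itself counted for the class. If a pair is a new one of this class, take the difference as it stands in the gas phase and use that value in the conductor-like model of toluene: eight pairs out of ten stay within 0.2 kcal/mol; in 94 of the 97 ranked pairs the lower member stays the same; a difference changes by 0.1 kcal/mol in the median, a reaction energy on its own shifts by 0.6 kcal/mol: at least twice as much; agreement between the two settings is counted; the accuracy of the continuum model is a separate matter. This pair's own difference changes by 0.1 kcal/mol between the two settings, within the rule's 0.2 kcal/mol; no ranking can be given in the gas phase; in the conductor-like model of toluene the hydrogen member is the lower.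

How often such an estimate holds was counted on some computed cases of the class; for further cases it may hold less often.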